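Which bonds form and which break in `C/[C:4](C[C@H:12](O)[CH:10]=O)=[CH:7]\N>>C[C@:4]1([C@@H:7](N)[CH:10]=O)C[C@@H:12]1O`? That is the first reaction. Reading the labels: C12-C4 forms, C10-C7 forms, C12-C10 breaks, and C4-C7 drops to a single bond. Two bonds form and one breaks, all of them between carbon atoms.

The starting molecule `C/[C:4](C[C@H:12](O)[CH:10]=O)=[CH:7]\N` is an open chain. C4 carries a methyl group, a double bond to C7 and a methylene group. C7 carries the amino group; this end of the chain is an enamine. The methylene group leads on to C12, and C12 carries a hydroxyl group and the aldehyde carbon C10. Note to self: the aldehyde end and the enamine end are kept apart by that one methylene carbon.

The product is `C[C@:4]1([C@@H:7](N)[CH:10]=O)C[C@@H:12]1O`. It holds a three-membered ring of carbon atoms. The members of that ring are C4, the unlabelled methylene carbon and C12. C4 keeps its methyl group and C12 keeps its hydroxyl group. The aldehyde group has left C12 and now stands on C7, beside the amino group. New at the end: the small ring, an aldehyde with an amino group on the neighbouring carbon, and three marked stereocentres (C4, C7, C12) where the start had one, at C12. Gone: the enamine double bond with its drawn geometry. Product and reactant are isomers. At the transition state the reacting atoms C4, C7, C10 and C12 form a ring of four atoms.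

And which bonds form and break in `N#[C:2][CH:11](N)[CH:5](N)[NH2:6]>>N/[CH:11]=[CH:5]/N.N#[C:2][NH2:6]`? That is the second reaction. N6-C2 forms, C11-C2 breaks, C5-N6 breaks, and C5-C11 rises to a double bond. One bond forms and two break.

The starting molecule `N#[C:2][CH:11](N)[CH:5](N)[NH2:6]` has a backbone of two carbons, C11 and C5. C11 carries an amino group and a cyano group whose carbon is C2. C5 carries two amino groups, and one of these is N6. Every atom here that is neither carbon nor hydrogen is a nitrogen. At the end there are two molecules. `N/[CH:11]=[CH:5]/N` is an ethene with one amino group on C11 and one on C5. `N#[C:2][NH2:6]` is cyanamide, the amino nitrogen N6 bonded to the cyano carbon C2. The cyano group leaves C11, the amino group leaves C5, and the two leaving groups join each other. At the transition state the reacting atoms C2, C11, C5 and N6 form a ring of four atoms.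

Side by side, read off the drawings. In both, four labelled atoms carry the change, and they form a ring of four atoms at the transition state. In both, the group that moves is attached through a carbon with a multiple bond to a heteroatom: the aldehyde carbon in the first reaction, the cyano carbon in the second. In both, one carbon-carbon bond switches between single and double; in the first reaction a double bond ends single, in the second a single bond ends double. Where they part: the bonds that form or break in the first reaction all join carbon to carbon, while in the second reaction two of the three join carbon to nitrogen. The first molecule has oxygen in two groups and drawn stereochemistry; the second starting molecule has neither. The first reaction builds a ring; the second has no ring on either side.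

On the counts of molecules and on hydrogen: the second reaction turns one molecule into two, the first reaction one into one; in neither is a hydrogen among the atoms whose bonds form or break.

How high is each barrier, and what does each kind of energy do to it?

All barriers here stand at ωB97M-V/def2-TZVP on geometries from B3LYP-D3(BJ)/def2-SVP in the gas phase; each barrier is counted from the minimum at the reactant end of the path. The frequencies at B3LYP-D3(BJ)/def2-SVP give the zero-point and thermal terms; the temperature is 298.15 K. For the first reaction, in kcal/mol: 62.2 in electronic energy, 61.3 with zero-point energy, 60.1 as an enthalpy, 63.7 as a free energy (harmonic, 1 atm), 63.0 as a free energy (low modes after Grimme, 1 M). For the second reaction, in kcal/mol: 63.3 in electronic energy, 61.6 with zero-point energy, 61.0 as an enthalpy, 62.4 as a free energy (harmonic, 1 atm), 62.3 as a free energy (low modes after Grimme, 1 M).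

Zero-point energy comes next in line. In the calculation, adding zero-point energy moves the second reaction's barrier by -1.7 kcal/mol and the first reaction's by -0.9 kcal/mol: the second reaction's step is the lower by 0.8 kcal/mol. Which single step moves each barrier the most? Across all the steps, the step that moves the barrier most is the entropy term in the first reaction (+3.6 kcal/mol) and zero-point energy in the second (-1.7 kcal/mol). Where do the two zero-point steps stand among other computed reactions of their kind? -0.9 kcal/mol is the first reaction's zero-point step; the 5,426 computed reactions in which one molecule stays one have a median of -2.2 kcal/mol, with the first tenth at -3.9 kcal/mol and the last at -0.9 kcal/mol: it lies between the two tenths. -1.7 kcal/mol is the second reaction's zero-point step; the 1,593 computed reactions in which one molecule ends as more have a median of -4.2 kcal/mol, with the first tenth at -6.1 kcal/mol and the last at -2.3 kcal/mol: it lies above the last. Then the standard state. Moving the standard state from 1 atm to 1 M leaves both free-energy barriers as they are: in each reaction one species goes in and one saddle point comes out. Which barrier stands above the other at the two ends of the series? From the computed values, the second reaction's barrier is the higher by 1.1 kcal/mol in electronic energy and the lower by 0.7 kcal/mol in free energy (low modes after Grimme, 1 M): the two have changed places. One check against other pairs of this sort: as in 66 of 100 pairs of this kind, the reaction whose molecule ends as more has the lower zero-point step.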